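Start with what the forecaster could see, and what it could not. It had the two drawn molecules, the product, the bonds that change, and the question. It had no energy, no length and no bond order from any calculation. You are in the same position for the next few minutes, so look at the drawings yourself.

Partner A is `[CH2:7]=N`, which bears H7 and C7, and partner B is `[H]/N=[C:8]1\[CH2:2][C:1](=[CH2:5])CN1`, which bears C1, C2, C5 and C8. Partner B is a five-membered ring that holds one nitrogen atom, with an exocyclic imine group on C8 and an exocyclic methylene group, C5, on C1. The whole change is `[H]/N=[C:8]1/NC[C:1](=[CH2:5])[CH2:2]1.N=[CH2:7]>>[H]/N=[CH:7]\[C:8](=N/[H])NC[C:1]([CH3:5])=[CH2:2]`. What has to happen? C8-C7 forms and C5-H7 forms. C7-H7 breaks and C8-C2 breaks, and with that the five-membered ring opens. In the drawings C5-C1 drops to a single bond and C1-C2 rises to a double bond. Go round the atoms H7, C7, C8, C2, C1 and C5 and you are back where you began: the reacting atoms form a ring of six.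

How did the forecaster get from there to its guesses? The forecaster pictured a single cyclic motion of six electrons around that loop. It reasoned that two strong single bonds would have to be weakened at once. To the forecaster the bond from C7 to H7 was stiff, and the ring bond from C8 to C2 was thought to be an ordinary one that would cost a great deal to stretch. It expected some help from the nitrogen lone pairs next to C8, which should let C8 push toward C7 as C2 departs. The forecaster judged that help to be limited, and it expected a barrier of the kind it associated with trading one pair of single bonds for another. For the geometry it expected a synchronous, central saddle point. The hydrogen should sit roughly midway in its transfer, and the ring bond should be stretched beyond a single bond while the new carbon-carbon bond would still be forming.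

Now the optimised structures. Take the hydrogen transfer. H7 starts with a C7-H7 distance of 1.11 Å at the reactant end of the path, and at the saddle point the optimised geometry has a C7-H7 distance of 1.25 Å at the transition state and a C5-H7 distance of 1.54 Å. On that second distance, the forecast of 1.40 Å for C5-H7 came out 0.14 Å too short, which counts as a hit.

And the ring bond? The starting structure has a C8-C2 distance of 1.53 Å at the reactant end of the path, and the saddle point has a C8-C2 distance of 2.30 Å at the transition state. For this bond, the forecast of 2.10 Å for C8-C2 came out 0.20 Å too short. The new carbon-carbon contact shows a C8-C7 distance of 2.04 Å.

How far has each bond come? A word on the measures: charges are IAO charges and bond orders are Wiberg bond orders in the IAO basis, at B3LYP-D3(BJ)/def2-SVP. By these measures C8-C2 has covered 71% of the way to its product bond order at the transition state, while C8-C7 has covered 42% of the way to its product bond order. For the hydrogen, C7-H7 has covered 35% of the way to its product bond order and C5-H7 has covered 32% of the way to its product bond order. With C8-C2 well ahead of the other forming and breaking bonds, the saddle point is less synchronous than the forecaster expected. Over the set, the four forming and breaking bonds have made 45% of their change in bond order on average, and the calculation assigns a synchronicity of 0.81 at the transition state. Where on the path does that place the saddle point? The blind forecast that the transition state would be central holds: the transition state is central.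

Only the height is left. The convention for the energies is this: the level is ωB97M-V/def2-TZVP//B3LYP-D3(BJ)/def2-SVP in the gas phase and the energies are given in electronic energy, unless something else is named; a barrier is counted from the complex of the two partners. Between the two ends of the path you find a -5.0 kcal/mol reaction energy in electronic energy between the minima at the two ends of the path at ωB97M-V/def2-TZVP//B3LYP-D3(BJ)/def2-SVP in the gas phase. How high is the saddle point at the other levels? The geometry level itself yields an 83.8 kcal/mol barrier in electronic energy above the complex of the two partners at B3LYP-D3(BJ)/def2-SVP in the gas phase. A second functional on the same structures yields a 92.5 kcal/mol barrier in electronic energy above the complex of the two partners at M06-2X/def2-TZVP//B3LYP-D3(BJ)/def2-SVP in the gas phase. The third functional on these structures yields a 95.9 kcal/mol barrier in electronic energy above the complex of the two partners at ωB97M-V/def2-TZVP//B3LYP-D3(BJ)/def2-SVP in the gas phase. The blind forecast of 52.0 kcal/mol for the barrier in electronic energy above the complex of the two partners at ωB97M-V/def2-TZVP//B3LYP-D3(BJ)/def2-SVP in the gas phase came out 43.9 kcal/mol too low.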